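`COC(=O)C[C:6]#[N+:2][N-:8]/[C:4](C)=[N:7]/c1ccccc1`

I start with what hangs on the atoms that react. C6 carries a methylene group, and that methylene leads on to the ester group. C4 carries a methyl group. N7 carries a phenyl ring. N2 bears the formal plus charge and N8 the formal minus charge. The chain runs C6, N2, N8, C4, N7.

I write the step out: `COC(=O)C[C:6]#[N+:2][N-:8]/[C:4](C)=[N:7]/c1ccccc1>>COC(=O)C[c:6]1[n:2][n:8][c:4](C)[n:7]1-c1ccccc1`.

The step drawn here, read from left to right, is a ring closure of an N-imidoyl nitrile imine to a 4H-1,2,4-triazole.

The two ends of that chain meet: C6-N7 forms. N8-C4 rises to a double bond. C4-N7 drops to a single bond, and C6-N2 drops from a triple to a double bond. I count the ring of the product: five atoms, three of them nitrogen.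

Now the open questions. How high is the barrier on the way to that ring? How much does that number differ from one level to the next? And what reaction energy does each level give?

I fix the geometries now. The saddle point and the minima on both sides were optimised at B3LYP-D3(BJ)/def2-SVP, and every other level is a single point on those structures. The level is B3LYP-D3(BJ)/def2-SVP in the gas phase, the energies are given in electronic energy and a barrier is counted from the reactant at its lowest located minimum, unless something else is named.

The barrier comes next. Level after level on the same structures (the saddle point and the minima on both sides, from B3LYP-D3(BJ)/def2-SVP), the barrier in electronic energy above the reactant at its lowest located minimum in the gas phase reads 2.8 kcal/mol at B3LYP-D3(BJ)/def2-SVP, 2.7 kcal/mol at B3LYP-D3(BJ)/def2-TZVP, 2.6 kcal/mol at PBE0-D3(BJ)/def2-TZVP, 1.4 kcal/mol at ωB97M-V/def2-TZVP, 2.4 kcal/mol at ωB97X-D/def2-SVP and 2.5 kcal/mol at ωB97X-D/def2-TZVP.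

Now I take the whole step, from the open chain to the ring, in the same order of levels. I begin with the geometry's own level, which gives a reaction energy of -55.9 kcal/mol at B3LYP-D3(BJ)/def2-SVP in the gas phase, in electronic energy, between the reactant and the product, each at its lowest located minimum. The next single point gives a reaction energy of -54.6 kcal/mol at B3LYP-D3(BJ)/def2-TZVP//B3LYP-D3(BJ)/def2-SVP in the gas phase, in electronic energy, between the reactant and the product, each at its lowest located minimum. Then comes a reaction energy of -60.7 kcal/mol at PBE0-D3(BJ)/def2-TZVP//B3LYP-D3(BJ)/def2-SVP in the gas phase, in electronic energy, between the reactant and the product, each at its lowest located minimum. I write down a reaction energy of -63.7 kcal/mol at ωB97M-V/def2-TZVP//B3LYP-D3(BJ)/def2-SVP in the gas phase, in electronic energy, between the reactant and the product, each at its lowest located minimum. Next stands a reaction energy of -63.5 kcal/mol at ωB97X-D/def2-SVP//B3LYP-D3(BJ)/def2-SVP in the gas phase, in electronic energy, between the reactant and the product, each at its lowest located minimum. The sixth entry is a reaction energy of -61.9 kcal/mol at ωB97X-D/def2-TZVP//B3LYP-D3(BJ)/def2-SVP in the gas phase, in electronic energy, between the reactant and the product, each at its lowest located minimum.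

Now I set each single point beside the barrier of the geometry's own level, keeping the same order. I take them one at a time.

For the first single point, set against B3LYP-D3(BJ)/def2-SVP, B3LYP-D3(BJ)/def2-TZVP//B3LYP-D3(BJ)/def2-SVP moves the barrier, counted from the reactant at its lowest located minimum, by 0.1 kcal/mol: the two values count as about the same; both barriers are in electronic energy in the gas phase.

For the second, set against B3LYP-D3(BJ)/def2-SVP, PBE0-D3(BJ)/def2-TZVP//B3LYP-D3(BJ)/def2-SVP moves the barrier, counted from the reactant at its lowest located minimum, by 0.2 kcal/mol: the two values count as about the same; both barriers are in electronic energy in the gas phase.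

For the third, set against B3LYP-D3(BJ)/def2-SVP, ωB97M-V/def2-TZVP//B3LYP-D3(BJ)/def2-SVP lowers the barrier, counted from the reactant at its lowest located minimum, by 1.4 kcal/mol; both barriers are in electronic energy in the gas phase.

For the fourth, set against B3LYP-D3(BJ)/def2-SVP, ωB97X-D/def2-SVP//B3LYP-D3(BJ)/def2-SVP moves the barrier, counted from the reactant at its lowest located minimum, by 0.4 kcal/mol: the two values count as about the same; both barriers are in electronic energy in the gas phase.

For the fifth, set against B3LYP-D3(BJ)/def2-SVP, ωB97X-D/def2-TZVP//B3LYP-D3(BJ)/def2-SVP moves the barrier, counted from the reactant at its lowest located minimum, by 0.3 kcal/mol: the two values count as about the same; both barriers are in electronic energy in the gas phase.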